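Note to self: one swap, two reactions, read the drawings first. The molecule `C/[N+:7]([CH2-:6])=[CH:9]/c1ccc(F)cc1` stays fixed in both: a methyl group on N7, a bare methylene end at C6, the fluorophenyl ring on C9. It meets a terminal alkyne, and the step as drawn is `C/[N+:7]([CH2-:6])=[CH:9]/c1ccc(F)cc1.Cl[C:3]#[CH:4]>>C[N:7]1[CH2:6][C:3](Cl)=[CH:4][C@H:9]1c1ccc(F)cc1` for the chloro member and `C/[N+:7]([CH2-:6])=[CH:9]/c1ccc(F)cc1.OC[C:3]#[CH:4]>>C[N:7]1[CH2:6][C:3](CO)=[CH:4][C@H:9]1c1ccc(F)cc1` for the hydroxymethyl member. Two bonds form, C9-C4 and C6-C3, and a five-membered ring closes. C4-C3 ends as a double bond in that ring, and C9-N7 drops to a single bond. What differs is the group on C3: a chlorine atom in one member, a hydroxymethyl group in the other, with its oxygen one carbon away from C3. C3 gains a bond in this step: the change sits directly on a reacting atom. C4, its neighbour, carries a hydrogen in both members.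

From the structures the forecaster reasoned that the reaction would be governed by how well the alkyne could accept electron density. It expected chlorine to pull density out of the triple bond and to lower the acceptor orbital. It thought an alkyl carbon on C3 would be mildly donating, and it judged the oxygen too remote to withdraw strongly. The forecaster concluded that the chloro member would have the lower barrier, and it expected a definite gap between the two.

The level is ωB97M-V/def2-TZVP//B3LYP-D3(BJ)/def2-SVP in the gas phase, the energies are given in electronic energy and a barrier is counted from the separated molecules, unless something else is named. The blind forecast that the chloro member would have the lower barrier does not hold: the barrier in electronic energy above the separated molecules at ωB97M-V/def2-TZVP//B3LYP-D3(BJ)/def2-SVP in the gas phase for the hydroxymethyl member, 0.0 kcal/mol, is lower than that for the chloro member, 1.2 kcal/mol. On the size of the gap, the blind forecast of 2.0 kcal/mol for the gap by which the chloro member would lie below the other, both barriers taken in electronic energy above the separated molecules at ωB97M-V/def2-TZVP//B3LYP-D3(BJ)/def2-SVP in the gas phase, came out 3.2 kcal/mol too large. Written as one difference, the barrier in electronic energy above the separated molecules at ωB97M-V/def2-TZVP//B3LYP-D3(BJ)/def2-SVP in the gas phase of the hydroxymethyl member lies 1.2 kcal/mol below that of the chloro member.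

Now the transition states. For these, bond orders are Wiberg bond orders in the IAO basis and charges are IAO charges, at B3LYP-D3(BJ)/def2-SVP. The transition state is early in both members. The group sits on C3, and the first thing to ask is how far C6-C3 has come beside C9-C4 in each member. At the transition state of the chloro member, C6-C3 and C9-C4 are about equally far along, and at the transition state of the hydroxymethyl member, C6-C3 and C9-C4 are about equally far along. How evenly do the two new bonds change overall? Here the synchronicity at the transition state of the chloro member, 0.87, is smaller than that at the transition state of the hydroxymethyl member, 0.97. Then the carbon that carries the swapped group: the charge on C3 at the transition state of the chloro member, -0.14 e, is more negative than that at the transition state of the hydroxymethyl member, -0.09 e. For the remaining quantities, the two members are about the same in the mean share of their change in bond order that the two forming bonds have made, the charge on C9, the charge on C6 and the charge on C4, all at the transition state.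

Where does the step end? In the calculation, the reaction energy in electronic energy between the separate, relaxed molecules of the two sides at ωB97M-V/def2-TZVP//B3LYP-D3(BJ)/def2-SVP in the gas phase for the chloro member, -93.7 kcal/mol, is lower than that for the hydroxymethyl member, -87.4 kcal/mol. How far does the barrier pair hang on the method? The barrier in electronic energy above the separated molecules at B3LYP-D3(BJ)/def2-SVP in the gas phase for the chloro member, -0.7 kcal/mol, and that for the hydroxymethyl member, -1.6 kcal/mol, are about the same.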